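Let us begin with what the drawing gives us. On the board we have the diene `CO[C:5](=[CH2:4])[C:3](OC)=[CH2:7]` and the aldehyde `FC[CH:1]=[O:6]`. The diene carries a methoxy group on C5 and another on C3, its two inner carbons, and its ends are the methylene carbons C4 and C7. Next to C4 stands the methoxy group on C5; next to C7 stands the one on C3. The aldehyde carbon C1 bears a hydrogen and a fluoromethyl group, and it is double-bonded to O6.

The reaction as drawn is `CO[C:5](=[CH2:4])[C:3](OC)=[CH2:7].FC[CH:1]=[O:6]>>CO[C:5]1=[C:3](OC)[CH2:7][O:6][C@@H:1](CF)[CH2:4]1`. Two bonds form, C4-C1 and C7-O6. C1-O6 drops to a single bond, C5-C3 gains double-bond character, and C4-C5 and C3-C7 drop to single bonds. The ring of the product `COC1=C(OC)C[C@H](CF)OC1` has six atoms.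

Where, then, is the fork? Both paths make these same bonds and reach this same product; they go by different names, endo and exo. On each, the reacting atoms form a ring of six atoms at the transition state.

The forecaster reasoned that the aldehyde would offer no second unsaturated group. It thought that endo and exo would differ only in where the fluoromethyl group would sit. In the forecaster's view an endo fluoromethyl group would bring no electronic bonus and would only press on the diene backbone and the methoxy group on C5. The forecaster expected that the exo path would have the lower barrier. The forecaster expected that the gap would be small because the substituent would be small.

Energies are given in electronic energy at ωB97M-V/def2-TZVP//B3LYP-D3(BJ)/def2-SVP in the gas phase and a barrier is counted from the separated molecules, unless something else is named. The blind forecast that the exo path would have the lower barrier does not hold: the barrier in electronic energy above the separated molecules at ωB97M-V/def2-TZVP//B3LYP-D3(BJ)/def2-SVP in the gas phase on the endo path, 24.1 kcal/mol, is lower than that on the exo path, 26.2 kcal/mol. On the size of the gap, the blind forecast of 1.2 kcal/mol for the gap by which the exo path would lie below the other, both barriers taken in electronic energy above the separated molecules at ωB97M-V/def2-TZVP//B3LYP-D3(BJ)/def2-SVP in the gas phase, came out 3.3 kcal/mol too large.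

The barrier in electronic energy above the separated molecules at ωB97M-V/def2-TZVP//B3LYP-D3(BJ)/def2-SVP in the gas phase of the endo path lies 2.1 kcal/mol below that of the exo path. In the calculation, the endo path is favoured over the exo path, of the paths computed. Both paths end in the product we drew, and the reaction energy in electronic energy between the separate, relaxed molecules of the two sides at ωB97M-V/def2-TZVP//B3LYP-D3(BJ)/def2-SVP in the gas phase on the exo path, -21.8 kcal/mol, and that on the endo path, -21.8 kcal/mol, are about the same.

What, then, sets the two transition states apart? For the progress of a bond, by bond order is meant the Wiberg bond order in the IAO basis, at B3LYP-D3(BJ)/def2-SVP. The two paths are about the same in the mean share of their change in bond order that the two forming bonds have made and the synchronicity, all at the transition state. The transition state is central in both paths. Let us take the endo structure: C4-C1 is further along than C7-O6 at the endo transition state. For the exo structure we ask the same thing, and C4-C1 is further along than C7-O6 at the exo transition state.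

Now the lengths of the two forming bonds, where the two structures part. C4-C1 at the exo transition state, 1.77 Å, is shorter than that bond at the endo transition state, 1.82 Å. C7-O6 at the exo transition state, 2.30 Å, is longer than that bond at the endo transition state, 2.25 Å.

One more pair of barriers goes on the board: the barrier in electronic energy above the separated molecules at B3LYP-D3(BJ)/def2-SVP in the gas phase on the exo path, 20.0 kcal/mol, is higher than that on the endo path, 16.8 kcal/mol.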